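The question: how high is the barrier of the step `c1ccc([N+:1](=[CH2:8])[O-:3])cc1.CS(=O)(=O)[C:7]#[N:4]>>CS(=O)(=O)[C:7]1=[N:4][CH2:8][N:1](c2ccccc2)[O:3]1`, and which of the numbers that describe its saddle point does that word mean?

Two bonds have to be made, C8-N4 and O3-C7. C8-N1 drops to a single bond, and the triple bond N4-C7 becomes a double bond. C8 and O3 are the two ends of the three-atom unit C8, N1, O3. In that unit, N1 bears the phenyl group and a formal positive charge, and O3 bears a formal negative charge. C7 and N4 are the two ends of the cyano group, and C7 also carries the sulfonyl group. The five atoms C7, N4, C8, N1 and O3 make up the ring of the product, where both formal charges are gone.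

The step drawn here, read from left to right, is a 1,3-dipolar cycloaddition of a nitrone to a nitrile.

What is open? How high does the saddle point stand, and above which starting point? How far does its height depend on the kind of energy quoted?

An answer needs a convention: what follows is electronic energy at ωB97M-V/def2-TZVP on geometries from B3LYP-D3(BJ)/def2-SVP in the gas phase wherever nothing else is named, with each barrier counted from the separated molecules. Under it, the calculation arrives at a barrier in electronic energy above the separated molecules at ωB97M-V/def2-TZVP//B3LYP-D3(BJ)/def2-SVP in the gas phase that comes to 0.9 kcal/mol. A second starting point is available for the same saddle point, which carries a barrier in electronic energy above the complex of the two partners at ωB97M-V/def2-TZVP//B3LYP-D3(BJ)/def2-SVP in the gas phase that comes to 12.1 kcal/mol.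

Now the kinds of energy, starting again from the separated molecules and the bare electronic value. Including zero-point energy gives a barrier in electronic energy with zero-point energy above the separated molecules at ωB97M-V/def2-TZVP//B3LYP-D3(BJ)/def2-SVP in the gas phase that comes to 2.6 kcal/mol. Enthalpy comes next, with a barrier in enthalpy above the separated molecules at ωB97M-V/def2-TZVP//B3LYP-D3(BJ)/def2-SVP in the gas phase that comes to 2.0 kcal/mol. Free energy is the next kind, and the harmonic treatment gives a barrier in free energy (harmonic, 1 atm) above the separated molecules at ωB97M-V/def2-TZVP//B3LYP-D3(BJ)/def2-SVP in the gas phase that comes to 16.0 kcal/mol. Treating the low modes after Grimme gives a barrier in free energy (low modes after Grimme, 1 atm) above the separated molecules at ωB97M-V/def2-TZVP//B3LYP-D3(BJ)/def2-SVP in the gas phase that comes to 16.8 kcal/mol.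

The standard state is the final choice here. The standard state of a free energy for dissolved species is the fixed reference concentration assigned to each species. For that reference, the harmonic treatment gives a barrier in free energy (harmonic, 1 M) above the separated molecules at ωB97M-V/def2-TZVP//B3LYP-D3(BJ)/def2-SVP in the gas phase that comes to 14.1 kcal/mol. The low modes after Grimme give a barrier in free energy (low modes after Grimme, 1 M) above the separated molecules at ωB97M-V/def2-TZVP//B3LYP-D3(BJ)/def2-SVP in the gas phase that comes to 14.9 kcal/mol.

Where does the step lead? The step has a -24.0 kcal/mol reaction energy in electronic energy between the minima at the two ends of the path at ωB97M-V/def2-TZVP//B3LYP-D3(BJ)/def2-SVP in the gas phase. The same step has a -20.8 kcal/mol reaction energy in electronic energy between the minima at the two ends of the path at B3LYP-D3(BJ)/def2-SVP in the gas phase.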